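`COc1cccc([N:5]=[N+:4]=[N-:9])c1.C/[CH:8]=[CH:3]\C=O`

Five atoms stand in the ring of reacting atoms at the saddle point, N5, N4, N9, C3 and C8, and they come from the two molecules of this step: `COc1cccc([N:5]=[N+:4]=[N-:9])c1.C/[CH:8]=[CH:3]\C=O>>COc1cccc([N:5]2[N:4]=[N:9][C@H:3](C=O)[C@@H:8]2C)c1`. The step drawn here, read from left to right, is a 1,3-dipolar cycloaddition of an azide to an alkene.

As a bench chemist I read the drawing before any energy. The azide chain runs N5, N4, N9, and N5 carries the benzene ring with its methoxy group. In the alkene, C3 carries the aldehyde group and C8 carries the methyl group. The ends of the chain meet the two alkene carbons: N5-C8 forms and N9-C3 forms, so a new ring closes in the product. C8-C3 drops to a single bond, and N5-N4 drops to a single bond in the same step.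

The saddle point and the minima on both sides were optimised at B3LYP-D3(BJ)/def2-SVP, and every other level in this account is a single point on those geometries. I want each number with its level beside it. How high is the barrier at each level? What reaction energy does each level give? And how large is the gap between each single point and the geometry's own level?

The setting, unless another is named: electronic energy, B3LYP-D3(BJ)/def2-SVP, the gas phase, with a barrier measured from the separated molecules.

The geometry's own level comes to a barrier of 10.9 kcal/mol in electronic energy above the separated molecules at B3LYP-D3(BJ)/def2-SVP in the gas phase. The next single point brings a barrier of 17.8 kcal/mol in electronic energy above the separated molecules at B3LYP/6-31G(d)//B3LYP-D3(BJ)/def2-SVP in the gas phase. After it stands a barrier of 18.6 kcal/mol in electronic energy above the separated molecules at M06-2X/def2-TZVP//B3LYP-D3(BJ)/def2-SVP in the gas phase. Two single points remain, and they share one functional across two basis sets. One of the pair brings a barrier of 14.9 kcal/mol in electronic energy above the separated molecules at ωB97X-D/def2-SVP//B3LYP-D3(BJ)/def2-SVP in the gas phase. Its partner brings a barrier of 18.5 kcal/mol in electronic energy above the separated molecules at ωB97X-D/def2-TZVP//B3LYP-D3(BJ)/def2-SVP in the gas phase.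

Now the other end of the reaction, the product set against the two starting molecules. The geometry's own level comes to a -23.2 kcal/mol reaction energy in electronic energy between the separate, relaxed molecules of the two sides at B3LYP-D3(BJ)/def2-SVP in the gas phase. The next single point brings a -16.9 kcal/mol reaction energy in electronic energy between the separate, relaxed molecules of the two sides at B3LYP/6-31G(d)//B3LYP-D3(BJ)/def2-SVP in the gas phase. After it stands a -25.0 kcal/mol reaction energy in electronic energy between the separate, relaxed molecules of the two sides at M06-2X/def2-TZVP//B3LYP-D3(BJ)/def2-SVP in the gas phase. The pair that shares a functional brings a -30.9 kcal/mol reaction energy in electronic energy between the separate, relaxed molecules of the two sides at ωB97X-D/def2-SVP//B3LYP-D3(BJ)/def2-SVP in the gas phase. Its partner brings a -25.1 kcal/mol reaction energy in electronic energy between the separate, relaxed molecules of the two sides at ωB97X-D/def2-TZVP//B3LYP-D3(BJ)/def2-SVP in the gas phase.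

Now the gaps in the barrier, taken in the same order. Set against B3LYP-D3(BJ)/def2-SVP, B3LYP/6-31G(d)//B3LYP-D3(BJ)/def2-SVP raises the barrier, counted from the separated molecules, by 6.9 kcal/mol; both barriers are in electronic energy in the gas phase. For the next single point, set against B3LYP-D3(BJ)/def2-SVP, M06-2X/def2-TZVP//B3LYP-D3(BJ)/def2-SVP raises the barrier, counted from the separated molecules, by 7.7 kcal/mol; both barriers are in electronic energy in the gas phase. With the pair that shares a functional, set against B3LYP-D3(BJ)/def2-SVP, ωB97X-D/def2-SVP//B3LYP-D3(BJ)/def2-SVP raises the barrier, counted from the separated molecules, by 4.0 kcal/mol; both barriers are in electronic energy in the gas phase. And for its partner, set against B3LYP-D3(BJ)/def2-SVP, ωB97X-D/def2-TZVP//B3LYP-D3(BJ)/def2-SVP raises the barrier, counted from the separated molecules, by 7.6 kcal/mol; both barriers are in electronic energy in the gas phase.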